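On seeing `c1(=O)[nH]c(n(nc1[CH:9]=[O:7])[C@H]1O[C@H](CO)[C@@H](C1)O)=O.O=[C:6]([C@@H]1CCC[N:5]1[C:3]1=[CH:8]CCCC1)[OH:10]>>[N+:5]1(/CCC[C@H]1[C:6](=O)[O-:10])=[C:3]1\[C@@H:8]([C@@H:9]([OH:7])c2nn(c([nH]c2=O)=O)[C@@H]2C[C@@H](O)[C@@H](CO)O2)CCCC1`, the forecaster thought of the carbon-carbon bond between C8 and C9. The step is an addition of a proline enamine to an aldehyde. As drawn, the substrate carries its aldehyde group, C9 and O7, on a six-membered ring with three nitrogens. The enamine has N5 in a five-membered ring that also bears the acid group, and C3 and C8 belong to a six-membered carbon ring. Two bonds form, C9-C8 and O7-H10, and H10-O10 breaks. C3-C8 turns into a single bond, N5-C3 becomes a double bond and O7-C9 turns into a single bond. The product carries a positive charge on N5 and a negative charge on O10.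

The forecaster pictured the acid handing H10 to O7 as C8 adds to C9. It reasoned that the ring would pull electron density from the formyl group and make C9 a strong electrophile. The forecaster argued that the nitrogen lone pair should push density onto C8. Both features should lower the barrier and bring the transition state somewhat earlier. The forecaster reasoned that attraction between the acid and the carbonyl oxygen would offset much of the climb. It thought charge separation would be costly in the gas phase, with only the proton transfer to relieve it. The forecaster concluded that the barrier should lie close to the energy of the isolated molecules.

For the proton, the forecaster expected the alkoxide forming at O7 to be far more basic than the carboxylate and to pull H10 strongly. The forecaster reasoned that an earlier transition state would keep H10 somewhat closer to O10 than to O7. It expected H10-O10 to be stretched and O7-H10 to be the longer of the two.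

Both geometries and energies were obtained with OrbMol v2 (a neural network potential). For the energies of this step, barriers start from the separate molecules, in gas-phase electronic energy. The height of the step comes out as a barrier of 2.1 kcal/mol. The blind forecast of 2.0 kcal/mol for the barrier ended up 0.1 kcal/mol too low. Next comes a reaction energy of -9.2 kcal/mol between the isolated, relaxed molecules of both sides. The path started from a single starting conformer.

Now the geometry. For the new carbon-carbon bond the optimised structures show C9-C8 at 1.94 Å at the transition state, set beside a C9-C8 separation of 1.60 Å at the product end of the path. The Wiberg bond orders stem from GFN2-xTB. The new carbon-carbon bond carries a bond order of 0.47 for C9-C8 at the saddle. On the enamine side, the computation yields a bond order of 1.29 for C3-C8 and a bond order of 1.40 for N5-C3. The aldehyde oxygen has a bond order of 1.39 for O7-C9, and the acid group has a bond order of 1.27 for O10-C6. The proton H10 shows a bond order of 0.22 for O7-H10 and a bond order of 0.61 for H10-O10.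

Now to O7, the atom receiving the proton, where the computed structures hold an O7-H10 distance of 1.00 Å at the product end of the path and an O7-H10 distance of 1.38 Å at the saddle. The forecast of 1.32 Å for O7-H10 came out 0.06 Å too short. On the acid side stand an H10-O10 distance of 0.98 Å at the reactant end of the path and an H10-O10 distance of 1.06 Å at the saddle point. The forecast of 1.14 Å for H10-O10 proved 0.08 Å too long. The potential was fitted to ωB97M-V/def2-TZVPD. The energy of the saddle point was lowered by three tenths of a kcal/mol, a correction fitted to DFT on similar steps. Zero-point energy is missing from the electronic energies, and a hydrogen moves in this step.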